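The forecaster had the drawn structures and the bonds that change, and it had none of the calculated numbers.

The reaction as drawn: `c1(oc[c:2](c(=O)c1)[O-:4])CNC(=O)CCCN.C(=C)[CH2:8][Br:1]>>N(C(CCCN)=O)Cc1cc([c:2]([O:4][CH2:8]C=C)co1)=O.[Br-:1]`

The step is a substitution of halide by an aryloxide.

The substrate carries its formal negative charge on O4, and O4 is attached to the ring carbon C2. In the allyl bromide, Br1 sits on the methylene carbon C8. O4-C8 forms and C8-Br1 breaks.

The forecaster pictured O4 attacking C8 from the back, with bromide leaving in one concerted step. The forecaster mistakenly reasoned that the charge on O4 would be spread through C2 into the ring carbonyl, but that carbonyl is cross-conjugated, and resonance spreads the charge onto the ring CH next to C2 instead. It reasoned that the supposed spread into the carbonyl, together with the neighbouring ring oxygen, would make O4 a weak nucleophile. The forecaster thought the flexible side chain could fold back and bind the anionic oxygens through its amide and amine hydrogens. That contact would be partly given up at the transition state, and it should raise the barrier further. The vinyl group next to C8 should lower the barrier, and bromide was thought to be a good leaving group. The forecaster judged these effects against each other to reach its barrier. The forecaster expected the weak nucleophile to give a fairly balanced transition state, and it reasoned that the oxygen would have to come close to C8 before it could expel bromide. The forecaster guessed both lengths at the saddle point from this picture.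

Now the calculation.

Behind coordinates and energies stands OrbMol v2 (a neural network potential).

The zero is the complex of the two partners, with gas-phase electronic energy, where nothing else is named.

The step comes out with a 10.6 kcal/mol barrier, and the blind guess of 14.0 kcal/mol for the barrier lay 3.4 kcal/mol too high. The path was traced from one starting conformer.

GFN2-xTB provided the Wiberg bond orders and the charges. On charge, the substrate has given up charge at the transition state, and the allyl bromide has taken up charge at the transition state. The nucleophile's own carbon-oxygen link shows a bond order of 1.35 for C2-O4 at the saddle.

Next comes C8-Br1, the bond that breaks. The reactant has a C8-Br1 length of 1.99 Å at the path's reactant end. The saddle point shows a bond order of 0.49 for C8-Br1 in the transition state. It also shows a C8-Br1 length of 2.46 Å at the saddle, and the forecast of 2.37 Å for C8-Br1 ended up 0.09 Å too short.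

Then O4-C8, the bond that forms. The product has O4-C8 measuring 1.44 Å in the path's last minimum. The saddle point shows a bond order of 0.26 for O4-C8 in the transition structure. It also shows O4-C8 at 2.08 Å in the transition state, and the guess of 2.02 Å for O4-C8 proved 0.06 Å too short. The potential mimics ωB97M-V/def2-TZVPD.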